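`O=[C:7]=[CH:2]C(F)(F)F.C[C:4]1=[CH:3]C1`

A trifluoromethyl group sits directly on C2, the ketene carbon next to C7, and a methyl group sits directly on C4, one end of the ring double bond in the other molecule: `O=[C:7]=[CH:2]C(F)(F)F.C[C:4]1=[CH:3]C1>>C[C@:4]12C[C@H:3]1[C@@H:2](C(F)(F)F)[C:7]2=O`.

The step drawn here, read from left to right, is a [2+2] cycloaddition of a ketene with an alkene to a cyclobutanone.

The ketene `O=[C:7]=[CH:2]C(F)(F)F` is an open chain with two cumulated double bonds, one from C7 to oxygen and one from C7 to C2, and C2 also bears a hydrogen. The alkene `C[C:4]1=[CH:3]C1` is a cyclopropene: its three-membered ring contains the double bond C4-C3, with a methylene carbon as the third ring member, and C3 bears a hydrogen. The product `C[C@:4]12C[C@H:3]1[C@@H:2](C(F)(F)F)[C:7]2=O` is a single bicyclic molecule, in which a four-membered ring with a ketone carbonyl shares one edge with a three-membered ring. Two bonds are new on the product side: C2-C3 joins the ketene carbon bearing the trifluoromethyl group to the alkene carbon bearing the hydrogen, and C7-C4 joins the carbonyl carbon to the alkene carbon bearing the methyl group. C2-C7 drops to a single bond. C4-C3 drops to a single bond as well, and it is the edge shared by the two rings. C4 is a quaternary carbon on the product side, and the product is drawn with a defined configuration at C2, C3 and C4.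

The class is one in which two molecules become one; a reaction energy here is the product side's energy less the reactant side's, taken between the separate, relaxed molecules of the two sides; a single level serves throughout, B3LYP-D3(BJ)/def2-SVP in the gas phase, for geometries and harmonic frequencies too; free energies are for ideal gases at 298.15 K, each species at 1 atm. This step's reaction energy: -54.1 kcal/mol in electronic energy, -35.6 kcal/mol in free energy; the correction is +18.5 kcal/mol. Two molecules end as one, so free motion has turned into vibration: the entropy term alone comes to +14.8 kcal/mol; zero-point energy and thermal enthalpy make up the other +3.7 kcal/mol of the correction. Across all classes, over 22,021 computed steps in which two molecules become one (none larger than 28 non-hydrogen atoms), the median of the corrections is +18.1 kcal/mol and four in five fall between +16.1 kcal/mol and +19.7 kcal/mol; for a similar step of a class not counted here: add 18.1 kcal/mol to its electronic reaction energy; margin 2.0 kcal/mol. The margin is too narrow for some kinds of joining, though, whose correction is only about 15 kcal/mol. Narrowed to this class (85 counted steps) the median correction is +17.1 kcal/mol and four in five fall between +16.0 kcal/mol and +18.3 kcal/mol; this step's own correction lies over that range. The finer rule puts the reaction energy in free energy of a further step of the class at its electronic reaction energy plus 17.1 kcal/mol, margin 1.2 kcal/mol, that range's farthest reach from its median; neither margin says how accurate a reaction energy is at this level: each measures the spread of the correction. On this step the coarser rule gives -36.0 kcal/mol against -35.6 kcal/mol computed: 0.4 kcal/mol apart, inside the coarser rule's margin of 2.0 kcal/mol. By the class's median, -54.1 kcal/mol plus 17.1 kcal/mol, the estimate for this step is -37.0 kcal/mol: a gap of 1.4 kcal/mol to the computed -35.6 kcal/mol, outside the class's margin of 1.2 kcal/mol; the nearer estimate is the coarser one.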